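I read the drawings before anything else. The amino member is `C/[CH:6]=[CH:5]\[C:9](N)=[C:7](\C)O` and it closes to `C[CH:6]1[CH:5]=[C:9](N)[C:7]1(C)O`. The hydrogen member is `C/[CH:6]=[CH:5]\[CH:9]=[C:7](\C)O` and it closes to `C[CH:6]1[CH:5]=[CH:9][C:7]1(C)O`. C6 carries a methyl group in both. C7 carries a methyl group and a hydroxyl group in both. The one change sits on C9: an amino group in one member, a hydrogen in the other.

Where is C9 among the reacting atoms? It is bonded to C7 and to C5. The new bond is C7-C6, which forms and gives a ring. C9 is no partner in that bond. It is part of C7-C9, which drops to a single bond. It is also part of C9-C5, which rises to a double bond. C5-C6 drops to a single bond. I note that the varied group sits on an atom whose two bonds in the chain both change their order, next to one carbon of the forming bond.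

Now the view from the structures alone. The forecaster reasoned that in the open amino reactant the amino and hydroxyl groups share one double bond and compete as donors. It thought that the second donor would add little there. The forecaster argued that at the transition state the nitrogen would begin to act as an enamine donor on the emerging double bond, with no hydroxyl group competing. That shift should stabilise the transition state against the reactant. The forecaster judged that the amino group beside the quaternary C7 would take back some of this gain. It expected the amino member to have the lower barrier, with only a narrow margin between the two.

I need energies now, and their convention: barriers are counted from the reactant as the data set optimised it on its own; unless something else is named they are given in electronic energy, in the gas phase, at B3LYP-D3/TZVP. The energies are the RGD1 data set's own, at B3LYP-D3/TZVP; the set assigned each saddle point to its reaction with a trained classifier and reports no path followed from any of them at a DFT level; bond orders and charges are ours, at B3LYP-D3(BJ)/def2-SVP on the data set's geometries. On which member comes out where, the blind forecast that the amino member would have the lower barrier holds: the barrier in electronic energy at B3LYP-D3/TZVP in the gas phase (above the reactant as the data set optimised it on its own) for the hydrogen member, 57.4 kcal/mol, is higher than that for the amino member, 44.6 kcal/mol. I put the two barriers side by side: the barrier in electronic energy at B3LYP-D3/TZVP in the gas phase (above the reactant as the data set optimised it on its own) of the amino member lies 12.8 kcal/mol below that of the hydrogen member. The blind forecast of 2.0 kcal/mol for the gap by which the amino member would lie below the other, both barriers taken in electronic energy at B3LYP-D3/TZVP in the gas phase (above the reactant as the data set optimised it on its own), came out 10.8 kcal/mol too small.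

Next I look at each saddle point. The reacting atoms form a ring of four atoms in both members. One word on the yardstick: bond orders are Wiberg bond orders in the IAO basis, at B3LYP-D3(BJ)/def2-SVP on the data set's geometries. The bond to ask about is C7-C6, whose one carbon is the neighbour of C9. For this bond, the share of its change in bond order that C7-C6 has made at the transition state of the hydrogen member, 50%, and that at the transition state of the amino member, 50%, are about the same. As to position, the transition state is central in both members.

What remains is the product side of each step. There the calculation finds that the reaction energy in electronic energy at B3LYP-D3/TZVP in the gas phase (between the molecules of the two sides, each as the data set optimised it on its own) for the hydrogen member, 19.6 kcal/mol, is higher than that for the amino member, 5.5 kcal/mol.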